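`Br[C@@H:3]1[CH2:7][CH:6]=[N:4]1`

Bromine is the one atom other than hydrogen that hangs on the reacting framework: it stands on C3, which also carries a single hydrogen. Next to C3 lie N4, which bears no hydrogen, and the methylene carbon C7. C6 carries one hydrogen and is joined to N4 by the double bond of the reactant.

The reactant is `Br[C@@H:3]1[CH2:7][CH:6]=[N:4]1`, a neutral four-membered ring of three carbons and one nitrogen. Going round the ring, the atoms run C3, C7, C6, N4 and back to C3. C3 and C7 are saturated, and C3 is the one stereocentre of the molecule, drawn with a defined configuration.

In this step the ring opens at a single bond: C7-C3 breaks. C7-C6 rises to a double bond, N4-C3 rises to a double bond, and C6-N4 drops to a single bond. No bond forms between atoms that were apart in the reactant, and no hydrogen moves.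

The product is `Br/[CH:3]=[N:4]/[CH:6]=[CH2:7]`, a neutral open chain in which the atoms run C3, N4, C6, C7. Bromine stays on C3, which keeps its hydrogen and now stands at one end of the chain; the stereocentre is gone, and the carbon-nitrogen double bond is drawn in the (E) form. N4 stands inside the chain, bonded to C3 and C6. C6 keeps its one hydrogen. C7, a ring member in the reactant, is the methylene end of the chain and keeps both of its hydrogens.

For this reaction's class there is a card, counted over 46 reactions that we computed ourselves; as drawn, each is a four-electron ring opening of a 1-azetine, and each has a path that joins its two ends; all of them are computed here along the path that forms the new carbon-nitrogen double bond in the (E) form, and start from a 1-azetine with a group at position 4, the saturated carbon on nitrogen. The level is ωB97M-V/def2-TZVP//B3LYP-D3(BJ)/def2-SVP in the gas phase, the energies are electronic, and a barrier counts from the minimum at the reactant end of the path. On the card the middle eight tenths of the barriers run from 26.7 kcal/mol to 34.4 kcal/mol, around a median of 30.6 kcal/mol. The card's test on itself: each member is left out in turn and given the median of the others; the mean absolute error is 2.3 kcal/mol, and 59% of the estimates lie within two kcal/mol. Made without this reaction, the estimate is 30.6 kcal/mol. Calculated, the barrier is 32.8 kcal/mol. This barrier lies inside the span in which eight of ten of the card's barriers lie. The estimate missed by 2.2 kcal/mol, too low; that is about as large as the card's mean error of 2.3 kcal/mol. At the saddle point, C7-C3: between 2.06 Å and 2.11 Å in eight of ten of the card's reactions, 2.09 Å by the card's estimate, 2.08 Å in the calculation. By how far its bonds have changed, this is a central transition state.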